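What becomes of each atom when these two molecules join, and what does the calculation report for the two sides?

Start with the drawing and with the groups at its reacting atoms: `C[C:1]#[N+:6][CH2-:3].COC(OC)[C:8]#[C:2]C>>COC(OC)[C:8]1=[C:2](C)[C:1](C)=[N:6][CH2:3]1`.

The step drawn here, read from left to right, is a 1,3-dipolar cycloaddition of a nitrile ylide to an alkyne.

The nitrile ylide `[CH2-:3][N+:6]#[C:1]C` has a methyl group on C1, and a carbon-nitrogen triple bond joins C1 to the nitrogen N6. N6 carries the formal positive charge. C3, a methylene end on N6, carries the formal negative charge. The alkyne `C[C:2]#[C:8]C(OC)OC` has a triple bond between C2 and C8. C2 bears a methyl group. C8 bears a dimethoxymethyl group, a carbon holding two methoxy groups and one hydrogen.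

Two bonds are new on the product side. C1-C2 forms, between the methyl-bearing carbon of the ylide and the methyl-bearing carbon of the alkyne. C3-C8 forms, between the methylene end and the carbon with the dimethoxymethyl group. The product `COC(OC)[C:8]1=[C:2](C)[C:1](C)=[N:6][CH2:3]1` contains a five-membered ring of C1, C2, C8, C3 and N6. In that ring C2-C8 is drawn as a double bond, and the carbon-nitrogen bond at C1 is drawn double as well. The product carries no formal charges. No pair of atoms bonded on the left stands unbonded on the right.

In this class two molecules become one; the level is B3LYP-D3(BJ)/def2-SVP in the gas phase, for geometries and harmonic frequencies too; the two reaction energies told here are taken between the separate, relaxed molecules of the two sides, as the product side's energy less the reactant side's. This step's reaction energy is -94.5 kcal/mol in electronic energy and -89.0 kcal/mol with zero-point energy: a correction of +5.5 kcal/mol. Every vibration keeps some energy even at absolute zero, its zero-point energy; one molecule made from two has more vibrations than the two had together. Leaving the class aside and counting all 22,029 computed steps in which two molecules become one, none larger than 28 non-hydrogen atoms, the correction has a median of +4.5 kcal/mol, and four in five lie between +3.4 kcal/mol and +5.6 kcal/mol; without a class to go by, the estimate is the electronic reaction energy plus 4.5 kcal/mol, give or take 1.1 kcal/mol. That margin comes from the classes counted, most of them cycloadditions, and holds less often outside them. Narrowed to this class (296 counted steps) the median correction is +5.7 kcal/mol and four in five fall between +5.4 kcal/mol and +6.4 kcal/mol; this step lies inside that range. To estimate the reaction energy with zero-point energy of a further step of this class, add 5.7 kcal/mol to its electronic reaction energy and allow 0.7 kcal/mol, that range's farthest reach from its median; the two margins come from how far the corrections scatter; the error of the level itself is in neither. This step by the coarser rule: -90.0 kcal/mol, against -89.0 kcal/mol from the calculation, a gap of 1.0 kcal/mol, inside that rule's margin of 1.1 kcal/mol. By the class's rule the estimate is -94.5 kcal/mol plus 5.7 kcal/mol, or -88.8 kcal/mol: a gap of 0.2 kcal/mol to the computed -89.0 kcal/mol, inside that rule's margin of 0.7 kcal/mol; the nearer estimate is the class's.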